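In the step drawn as `C[C:4](=[O:8])[O:5][CH:7]1CCN(C2CCN(Cc3cc(Cl)cc(Cl)c3O)CC2)C[CH2:3]1>>[OH:8][C:4](C)=[O:5].c1(CN2CCC(N3CC[CH:7]=[CH:3]C3)CC2)c(c(cc(Cl)c1)Cl)O`, the acetate group sits on ring carbon C7 through O5, and the neighbouring ring carbon C3 carries H3. Within the acetate group, C4 bears both O5 and the carbonyl oxygen O8. C7 is separated from the ring nitrogen by two methylene groups, and C3 by one. That nitrogen carries a second six-membered ring, whose own nitrogen bears a benzyl group with two chlorines and a hydroxyl group; no bond in this part of the molecule is drawn as changing.

The drawing shows a loss of acetic acid from an acetate.

One bond forms and two break: O8-H3 forms, O5-C7 breaks and C3-H3 breaks. In the drawn products, C4-O8 falls to a single bond, C4-O5 becomes a double bond and C7-C3 becomes a double bond. H3 therefore moves between two heavy atoms of the same molecule, C3 and O8, while the acetate group departs from C7.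

How long are the three bonds at the transition state? The reactant has O5-C7 at 1.45 Å at the reactant end of the path, with a C3-H3 length of 1.09 Å at the reactant end. The saddle point has lengths of 1.37 Å for O8-H3 and 2.07 Å for O5-C7 and 1.27 Å for C3-H3. On the product side, acetic acid has O8-H3 at 0.98 Å at the path's product end.

What do the bond orders say of each bond at the transition state? Here GFN2-xTB yielded the Wiberg bond orders. Around H3, the structure has a C3-H3 bond order of 0.50 at the saddle beside an O8-H3 bond order of 0.31. The bond from the ring to the departing oxygen carries an O5-C7 bond order of 0.27. Around the acetate carbon, the structure has a C4-O8 bond order of 1.42 and a C4-O5 bond order of 1.49. Between the two ring carbons stands a C7-C3 bond order of 1.37.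

How high does the barrier lie, and where does the step finish?

Both geometries and energies were computed with the neural network potential OrbMol v2. The potential imitates ωB97M-V in def2-TZVPD. Electronic energies were corrected by a small network taught on related steps at the potential's target DFT level.

For the energies, the zero is the minimum at the start of the path, in gas-phase free energy (298 K and 1 atm, low modes treated after Grimme). The step carries a 45.3 kcal/mol barrier. For the balance of the step, the computation shows an energy of reaction of 8.5 kcal/mol between the minima at either end, the products lying together as one complex. One starting conformer stands behind the barrier. The correction enters the electronic energy only, and the thermal terms are the potential's own.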